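Student: What happens along the step `COC(=O)O[C:7]1=[C:6](C(F)(F)F)[CH2:2][O:4][C:9](=O)[CH2:5]1>>COC(=O)O[C:7]([C:6](C(F)(F)F)=[CH2:2])=[CH2:5].O=[C:9]=[O:4]`, and how high is its barrier?

Tutor: Let us read the drawing patiently. C7 carries the oxygen of the carbonate group, and C6 beside it carries the trifluoromethyl group, with a double bond between these two ring atoms. C2 is a methylene group joining C6 to the ring oxygen O4. O4 is bonded to C9, the carbonyl carbon. C5 is a second methylene group, joining C9 back to C7. That makes a ring of six atoms. Two bonds break, C5-C9 and C2-O4. C5-C7 and C6-C2 each rise to a double bond, and C7-C6 drops to a single bond. O4-C9 also rises to a double bond, so C9 leaves with its two oxygens as carbon dioxide. As drawn, from left to right, this step is a retro-hetero-Diels-Alder loss of carbon dioxide from a 3,6-dihydro-2-pyranone to a diene.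

What would one expect from these structures alone? The forecaster reasoned that the ring would split through a single cyclic transition state, so it expected one stage and no intermediate. The forecaster judged C2-O4 to be the weaker of the two breaking bonds, and it expected C2-O4 to change ahead of C5-C9. Both bonds would have to stretch before the conjugation of the diene paid back, so the transition state should sit around the middle of the path. The forecaster reasoned that relief from the substituents would offset only part of the cost of opening the ring, and it guessed a height for the barrier from that balance.

Now to the calculation. The level is B3LYP-D3(BJ)/def2-SVP in the gas phase and the energies are given in electronic energy, unless something else is named; a barrier is counted from the minimum at the reactant end of the path. Bond orders are Wiberg bond orders in the IAO basis and charges are IAO charges.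

Take the two breaking bonds, C5-C9 and C2-O4: 2% into the stretch of the path in which the bonds change, the electronic energy at B3LYP-D3(BJ)/def2-SVP in the gas phase stands at 12.1 kcal/mol above the minimum at the reactant end of the path; C5-C9 is 1.54 Å long (bond order 0.93), C2-O4 is 1.56 Å long (0.86).

Where does the transition state lie? The transition state lies at 52% of the stretch of the path in which the bonds change. The blind forecast that the transition state would be central holds: judged by how far the bond changes have come, the transition state is central.

How high is the saddle point? The calculation gives a 39.2 kcal/mol barrier in electronic energy above the minimum at the reactant end of the path at B3LYP-D3(BJ)/def2-SVP in the gas phase. Beside it stands a 43.9 kcal/mol barrier in electronic energy above the minimum at the reactant end of the path at ωB97M-V/def2-TZVP//B3LYP-D3(BJ)/def2-SVP in the gas phase. On the height, the blind forecast of 39.0 kcal/mol for the barrier in electronic energy above the minimum at the reactant end of the path at B3LYP-D3(BJ)/def2-SVP in the gas phase lies 0.2 kcal/mol under the calculated value and counts as a hit.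

Do the two bonds change together or one after the other? C2-O4 reaches half of its change at 40% of the stretch of the path in which the bonds change, and C5-C9 reaches half of its change at 60% of that stretch. At the transition state, C5-C9 is less advanced than C2-O4. For the sequence, the blind forecast that C2-O4 would change before C5-C9 along the path holds: along the path C5-C9 lags behind C2-O4.

How many stages does the path have? The forecast that the path would run in one stage holds: along the path the bonds change in one stage.

Now look again at C5-C9 and C2-O4: 74% into the stretch of the path in which the bonds change, the electronic energy at B3LYP-D3(BJ)/def2-SVP in the gas phase stands at 32.1 kcal/mol above the minimum at the reactant end of the path; C5-C9 is 2.05 Å long (bond order 0.28), C2-O4 is 2.33 Å long (0.08).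

The point at 74% of that stretch is not the path's end: its energy stands 32.5 kcal/mol above the minimum at the product end of the path. The step has a reaction energy of -0.4 kcal/mol in electronic energy between the minima at the two ends of the path at B3LYP-D3(BJ)/def2-SVP in the gas phase.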